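Which atoms does the step `C[c:10]1[n:4][n:8][cH:5][n:3][n:9]1.C[CH:6]=[CH2:2]>>C[C@:10]12[N:4]=[N:8][C@H:5]([N:3]=[N:9]1)[C@@H:6](C)[CH2:2]2` join, and which bonds change? A methyl group sits on C10 of `C[c:10]1[n:4][n:8][cH:5][n:3][n:9]1`, and a single hydrogen sits on C5, the ring carbon opposite C10; in `[CH2:2]=[CH:6]C`, a methyl group and a hydrogen sit on C6, and C2 is a methylene end. As drawn, from left to right, this step is a Diels-Alder reaction of an azine with an alkene.

The azine is a tetrazine, a six-membered ring that runs C10, N4, N8, C5, N3, N9; the alkene is propene. The product side holds one molecule, `C[C@H:6]1[CH2:2][C@:10]2(C)[N:9]=[N:3][C@H:5]1[N:8]=[N:4]2`, a bicycle with C10 and C5 as bridgeheads, linked by three bridges of two atoms each: N4 and N8, N9 and N3, C6 and C2. Two bonds form, C10-C2 and C5-C6, and no link between two atoms is gone. C2-C6 drops to a single bond. C10-N4, C10-N9, N3-C5 and N8-C5 each drop to a single bond, and N4-N8 and N9-N3 each rise to a double bond. In the product, C10 carries its methyl group, N4, N9 and C2, and no hydrogen. C5 carries a hydrogen, N3, N8 and C6, and C6 carries a methyl group, a hydrogen, C5 and C2. The drawing of the product fixes the configuration at C10, C5 and C6.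

The two levels differ in how the energy is computed, not in the structures: the geometries are those of B3LYP-D3(BJ)/def2-SVP; all energies are electronic energies in the gas phase; reaction energies are differences between the separate, relaxed molecules of the two sides. The reaction energy of this step is -23.1 kcal/mol at B3LYP-D3(BJ)/def2-SVP, -18.1 kcal/mol at B3LYP-D3(BJ)/def2-TZVP, a shift of +5.0 kcal/mol. In this class, with 586 steps counted, the median shift is +6.0 kcal/mol and eight of ten fall between +5.1 kcal/mol and +7.5 kcal/mol; this step, one of those counted, lies under that span. With a further step of this class in hand, the class's rule gives that step's reaction energy at B3LYP-D3(BJ)/def2-TZVP as the one at B3LYP-D3(BJ)/def2-SVP plus 6.0 kcal/mol, allowing 1.5 kcal/mol, that span's farthest reach from its median; that margin is on the change of level alone. For this step the rule yields -23.1 kcal/mol plus 6.0 kcal/mol, that is -17.1 kcal/mol; at B3LYP-D3(BJ)/def2-TZVP the calculation gives -18.1 kcal/mol, 1.0 kcal/mol away, inside the margin; a step beyond the span's end nearer the median can still lie inside the margin, which is the span's longer side. B3LYP-D3(BJ)/def2-TZVP puts this step's reaction energy too high: on the same geometries ωB97M-V/def2-TZVP gives -26.3 kcal/mol.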